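`FC(F)(F)c1cc[c:3]([C:1](=[O:7])[N-:5][Cl:8])cc1`

A: Both reactions keep one reacting core: a ring joined through its carbon C3 to the carbonyl carbon C1, which carries O7 and an anionic nitrogen N5, and N5 bears the chlorine Cl8. The 4-(trifluoromethyl)phenyl member is drawn as `FC(F)(F)c1cc[c:3]([C:1](=[O:7])[N-:5][Cl:8])cc1>>FC(F)(F)c1cc[c:3]([N:5]=[C:1]=[O:7])cc1.[Cl-:8]`, and the 4-pyridyl member as `c1c[c:3]([C:1](=[O:7])[N-:5][Cl:8])ccn1>>c1c[c:3]([N:5]=[C:1]=[O:7])ccn1.[Cl-:8]`.

B: Which bonds change in each drawing?

A: C3-N5 forms, C3-C1 breaks and N5-Cl8 breaks, while C1-N5 rises to a double bond. The ring carbon C3 moves from C1 to N5, and Cl8 leaves as chloride.

B: Then what differs, and where does it sit?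

A: Only the ring does. The ring position opposite C3 carries the trifluoromethyl group in one reaction, and in the other that position is a ring nitrogen. This change stands further off: it lies neither on an atom that gains or loses a bond nor next to one.

B: That leaves several open questions. How high is each barrier? How far has each bond come at each transition state? What charge sits on the reacting atoms? Where does each step end?

A: Start with the height. For the energies, barriers are counted from the reactant at its lowest located minimum; the geometries were optimised in that medium too; unless something else is named they are given in electronic energy, in a conductor-like polarizable continuum model of water, at ωB97M-V/def2-TZVP//B3LYP-D3(BJ)/ma-def2-SVP (with p functions on hydrogen). For this pair of steps, from the 4-(trifluoromethyl)phenyl member to the 4-pyridyl member the barrier in electronic energy above the reactant at its lowest located minimum at ωB97M-V/def2-TZVP//B3LYP-D3(BJ)/ma-def2-SVP (with p functions on hydrogen) in a conductor-like polarizable continuum model of water goes up by 1.2 kcal/mol, from 23.6 kcal/mol to 24.8 kcal/mol.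

B: The change sits in the ring that holds C3. The bonds to ask about next are C3-N5 and C3-C1. How do they stand against each other?

A: Here a convention is needed: by bond order is meant the Wiberg bond order in the IAO basis, by charge the IAO charge, at B3LYP-D3(BJ)/ma-def2-SVP (with p functions on hydrogen). For these two bonds, at the transition state of the 4-(trifluoromethyl)phenyl member, C3-C1 and C3-N5 are about equally far along.

B: And N5-Cl8, the bond to chlorine?

A: Set against the new bond, at the transition state of the 4-(trifluoromethyl)phenyl member, C3-N5 is less advanced than N5-Cl8. Set against the old ring bond, at the transition state of the 4-(trifluoromethyl)phenyl member, C3-C1 is less advanced than N5-Cl8.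

B: Now the pyridine ring, with the same bond to chlorine in view.

A: Beside the new bond, at the transition state of the 4-pyridyl member, N5-Cl8 is further along than C3-N5. Beside the old ring bond, at the transition state of the 4-pyridyl member, N5-Cl8 is further along than C3-C1.

B: Where do the saddle points lie along the path, and what of the charges?

A: The transition state is central in both members. As for progress and charges, the two members are about the same in the mean share of their change in bond order that the three forming and breaking bonds have made, the charge on C3, the charge on C1, the charge on N5, the charge on Cl8 and the synchronicity, all at the transition state.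

B: And where does each step end?

A: The reaction energy in electronic energy between the separate, relaxed molecules of the two sides at ωB97M-V/def2-TZVP//B3LYP-D3(BJ)/ma-def2-SVP (with p functions on hydrogen) in a conductor-like polarizable continuum model of water for the 4-(trifluoromethyl)phenyl member, -34.6 kcal/mol, and that for the 4-pyridyl member, -34.7 kcal/mol, are about the same.

B: What do the barriers look like at the level that gave the geometries?

A: The barrier in electronic energy above the reactant at its lowest located minimum at B3LYP-D3(BJ)/ma-def2-SVP (with p functions on hydrogen) in a conductor-like polarizable continuum model of water for the 4-(trifluoromethyl)phenyl member, 16.1 kcal/mol, is lower than that for the 4-pyridyl member, 17.4 kcal/mol.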